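`[O:6]=[C:1]=[CH2:5].[H]/N=C/[C:8](=O)[NH2:9]`

Which bonds have to be made and broken between C1, C5, C8 and N9 in `[O:6]=[C:1]=[CH2:5].[H]/N=C/[C:8](=O)[NH2:9]>>[H]/N=C/[C:8](=O)[CH2:5][C:1](=[O:6])[NH2:9]`, and how high is the barrier of this step? A carbon-carbon bond forms, a carbon-nitrogen bond forms, a carbon-nitrogen bond breaks and a carbon-carbon double bond becomes a single bond: this step and the other members of its class, steps that start from two molecules, taken from a public data set and computed anew, share this pattern of bonds. The class takes in which changing bonds share an atom and leaves out all else in a structure; in size the members go up to 10 non-hydrogen atoms. The two partners are ketene, `[CH2:5]=[C:1]=[O:6]`, and an amide, `[H]/N=C/[C:8]([NH2:9])=O`. In ketene the methylene carbon C5 is doubly bonded to C1, and C1 is doubly bonded to O6. In the amide the carbonyl carbon C8 bears three groups: its carbonyl oxygen, the amino nitrogen N9 and an imine carbon, which carries one hydrogen and is doubly bonded to a nitrogen with a hydrogen of its own. Two bonds form: C5-C8 joins the methylene end of ketene to the carbonyl carbon of the amide, and C1-N9 joins the other ketene carbon to the amino nitrogen. C8-N9 breaks, and C5-C1 drops to a single bond. At the saddle point C1, C5, C8 and N9 form a ring of four atoms, and O6 lies outside it. In the product C8 is a ketone carbon that bears C5 in place of N9, and C1 is an amide carbon that bears N9, with the methylene group C5 linking the two carbonyl carbons. Barriers from the separated molecules, in electronic energy, in the gas phase, on geometries optimised at B3LYP-D3(BJ)/def2-SVP. From B3LYP/def2-SVP to B3LYP-D3(BJ)/def2-SVP this step's barrier goes from 40.6 kcal/mol to 34.9 kcal/mol: by -5.7 kcal/mol. The class's own record, 217 steps computed alike: a median move of -7.1 kcal/mol, eight of ten from -9.3 kcal/mol to -5.9 kcal/mol: this step lies over the upper end of that span. The barrier at B3LYP-D3(BJ)/def2-SVP of a next step computed alike is estimated by its barrier at B3LYP/def2-SVP with the class's median added, give or take 2.2 kcal/mol: the sum lay that near in eight of ten or more of the steps counted. With nothing added this step's barriers at B3LYP/def2-SVP and at B3LYP-D3(BJ)/def2-SVP lie 5.7 kcal/mol apart; the sum with the median, 33.5 kcal/mol, is 1.4 kcal/mol off, within the allowance; the allowance is the greater distance from the median to an end of the span, so a step past the end nearer the median may still lie within it. This step is itself among the 217 steps counted.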